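`O=[C:5]1[C@@H:7]2[CH:3]=[CH:6][C@:9](C(F)(F)F)([O:1]1)[CH:2]=[C:8]2CO>>O=[C:5]=[O:1].OC[c:8]1[cH:7][cH:3][cH:6][c:9](C(F)(F)F)[cH:2]1`

`C[C@:9]12[CH:6]=[CH:3][C@H:7]([C:5](=O)[O:1]1)[C:8](CO)=[CH:2]2>>C[c:9]1[cH:6][cH:3][cH:7][c:8](CO)[cH:2]1.O=[C:5]=[O:1]`

Taken from left to right as drawn, the one reaction is a retro-Diels-Alder loss of carbon dioxide from the bicyclic adduct of a 2-pyrone and an alkyne and so is the other.

The single change between the two structures is the group on C9: a trifluoromethyl group in the trifluoromethyl member, a methyl group in the methyl member. On the left-hand side of each reaction stands one bicyclic molecule with C7 and C9 as its bridgeheads. Three bridges join them: C5 and O1, a lactone bridge with C5 as the carbonyl carbon; C3 and C6, joined by a double bond; and C8 and C2, joined by a double bond as well, with a hydroxymethyl group on C8. On the right-hand side stand two molecules: carbon dioxide, made up of C5, O1 and the carbonyl oxygen, and a benzene ring built from C7, C3, C6, C9, C2 and C8.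

Two bonds of the left-hand side are gone on the right: C7-C5 and C9-O1. The right-hand side has no new link between atoms that were apart on the left. O1-C5 rises to a double bond. Around the ring, C7-C3, C7-C8, C6-C9 and C9-C2 gain double-bond character, and C3-C6 and C8-C2, double bonds on the left, become bonds of the benzene ring.

On the left-hand side the changed group stands directly on C9, an atom whose bond to O1 breaks. On the right-hand side it stands on C9 of the benzene ring, opposite C7 and with C2 between it and C8.

The level B3LYP-D3(BJ)/def2-SVP and the gas phase are common to the four reaction energies; reaction energies are ranked with their signs, the more negative being the lower, and not ranked at 1.0 kcal/mol or less apart; the same structures, optimised at B3LYP-D3(BJ)/def2-SVP, are used for both kinds of energy, and the harmonic frequencies come from that level; for both members the reaction energy is taken between the separate, relaxed molecules of the two sides, right-hand side less left-hand side; each free energy is that of ideal gases at 1 atm and 298.15 K; both reactions split one molecule into two; the entropy gained with the new free motion enters only the free energy, with a minus sign.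

Taken in electronic energy, the reaction energy is -48.6 kcal/mol in the trifluoromethyl member's case and -44.6 kcal/mol in the methyl member's; the difference comes to 4.0 kcal/mol, and the lower value belongs to the trifluoromethyl member.

In free energy, -62.8 kcal/mol is computed as the reaction energy of the trifluoromethyl member, -58.9 kcal/mol as that of the methyl member, so that the trifluoromethyl member lies 3.9 kcal/mol lower.

The difference, the methyl member's reaction energy less the trifluoromethyl member's, is what a formal exchange would cost or give: the methyl member's reaction forwards together with the trifluoromethyl member's backwards.

Between electronic energy and free energy the shifts in reaction energy are -14.2 kcal/mol for the trifluoromethyl member, -14.3 kcal/mol for the methyl member: the difference goes from +4.0 kcal/mol to +3.9 kcal/mol, a change of 0.1 kcal/mol.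

From 245 reactions of this class 326 pairs were formed and counted: 0.4 kcal/mol is the median size of a difference's change, 13.4 kcal/mol that of a reaction energy's shift; in eight pairs out of ten the change is 0.8 kcal/mol or less; 247 pairs can be ranked in electronic energy, and in free energy the ranking is unchanged in 213, reversed in none and lost, as too close, in 34; that count includes this pair.

On a further pair from this class, take the difference as it stands in electronic energy and use that value in free energy: eight pairs out of ten stay within 0.8 kcal/mol; the ranking is kept in 213 of 247 ranked pairs; single reaction energies are shifted at least twice as much, 13.4 kcal/mol against 0.4 kcal/mol in the median; the 0.8 kcal/mol reflects how the differences scatter, not how accurate the harmonic treatment is.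

In this pair the difference changes by 0.1 kcal/mol, within the rule's 0.8 kcal/mol; in electronic energy as in free energy, the lower reaction energy belongs to the trifluoromethyl member.

How often such an estimate holds was counted on some computed cases of the class; for further cases it may hold less often.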